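The ring in which the bonds change has five atoms at the saddle point of `C=CC[N:1]=[N+:4]=[N-:6].NC(=O)[CH:7]=[CH2:9]>>C=CC[N:1]1[N:4]=[N:6][CH2:9][C@@H:7]1C(N)=O`: N1, N4, N6, C9 and C7, in that order round the ring, with C7 closing back onto N1. In this transition state the amide carbonyl group is s-trans to the reacting C7-C9 double bond.

Which atoms does each partner bring? Three of the five, N1, N4 and N6, are the azide chain of `C=CC[N:1]=[N+:4]=[N-:6]`. N1 carries the allyl group, N4 is the middle nitrogen with a formal positive charge, and N6 is the end nitrogen with a formal negative charge. The remaining two, C7 and C9, are the carbon-carbon double bond of `[CH2:9]=[CH:7]C(N)=O`. C7 carries the amide group, and C9 is the methylene end.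

Which bonds must form? Each end of the azide chain meets one end of the double bond. The nitrogen with the allyl group meets the carbon with the amide group, and N1-C7 forms. The charged end nitrogen meets the methylene end, and N6-C9 forms in the same step. Two bonds form, and none breaks outright.

What becomes of the multiple bonds? N1-N4 drops to a single bond, and C7-C9 drops to a single bond. N4-N6 is drawn as a double bond on both sides of the arrow. The formal charges on N4 and N6 are absent from the drawn product.

What does the product look like? The structure `C=CC[N:1]1[N:4]=[N:6][CH2:9][C@@H:7]1C(N)=O` holds a five-membered ring of three nitrogens and two carbons, with the allyl group on N1 and the amide group on C7. C7 is drawn as a stereocentre. The carbon-carbon double bond of the allyl group stands outside that ring and is drawn unchanged.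

How high is the barrier of this step?

Each number in a solvent rests on single points at the gas-phase geometries, in electronic energy at B3LYP-D3(BJ)/def2-SVP, and is set against the gas phase; the barrier is counted from the complex of the two partners; up to 0.5 kcal/mol counts as about the same. The calculation gives the step a barrier of 17.0 kcal/mol in the gas phase.

In the conductor-like model acetonitrile lowers the barrier by 0.3 kcal/mol and toluene lowers it by 0.2 kcal/mol: both count as about the same as in the gas phase. In SMD acetonitrile lowers the barrier by 1.7 kcal/mol and toluene lowers it by 1.5 kcal/mol. The two continuum models part most for acetonitrile: SMD gives a barrier 1.4 kcal/mol lower than the conductor-like model.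

By charge is meant the IAO charge. The labelled atoms are the azide nitrogens N1, N4 and N6 and the double-bond carbons C7 and C9, and at them N1-C7 and N6-C9 form, N1-N4 and C7-C9 drop to single bonds, and N4-N6 is drawn double on both sides. The labelled atoms bear 0.27 e less charge, whatever its sign, at the transition state than at the reactant end of the path. In every 100 steps computed alike whose labelled atoms bear over 0.10 e less charge, signs aside, at the transition state, acetonitrile in the conductor-like model lowers the barrier in 31, raises it in 32 and leaves it about the same in 37: this step belongs to the 37 with about the same barrier; in SMD acetonitrile lowers this step's barrier.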